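The bonds that have to be made in `COC(=O)[c:6]1c(=O)o[cH:4][cH:3][cH:9]1.CS[C:5](C)=[CH2:7]>>COC(=O)[C@:6]12C(=O)O[C@H:4]([CH:3]=[CH:9]1)[CH2:7][C@:5]2(C)SC` are C6-C5 and C4-C7. The step drawn here, read from left to right, is a Diels-Alder reaction of a 2-pyrone with an alkene. The first reactant, `COC(=O)[c:6]1[cH:9][cH:3][cH:4]oc1=O`, is a pyrone, a six-membered ring of five carbons and one oxygen with a lactone carbonyl group in the ring. Within that ring, C6 carries the methyl ester group and is bonded to the lactone carbonyl carbon, while C4 bears a hydrogen and is bonded to the ring oxygen. With localised bonds, the ring is drawn with double bonds at C6-C9 and C3-C4, and a single bond at C9-C3. The second reactant, `[CH2:7]=[C:5](C)SC`, is the alkene: C5 carries a methyl group and a methylthio group, and C7 is its methylene end. The new bond C6-C5 joins the ester-bearing ring carbon to the sulfur-bearing alkene carbon, and the new bond C4-C7 joins the ring carbon next to oxygen to the methylene end. In the same step, C5-C7 drops to a single bond, as do C6-C9 and C3-C4, and C9-C3 rises to a double bond. No atom leaves the molecule. The product, `COC(=O)[C@:6]12[CH:9]=[CH:3][C@H:4]([CH2:7][C@:5]1(C)SC)OC2=O`, is a single bridged bicyclic lactone. Its bridgehead carbons, C6 and C4, are linked by three bridges: the lactone carbonyl carbon with the ring oxygen, C9 with C3, and C5 with C7. As drawn, C4, C5 and C6 are stereocentres. A reaction energy is the difference between the separate, relaxed molecules of the two sides; only the level of the energy changes: the geometries are those of B3LYP-D3(BJ)/def2-SVP; the comparison is of electronic energies in the gas phase. The reaction energy of this step is -23.3 kcal/mol at B3LYP-D3(BJ)/def2-SVP, -27.9 kcal/mol at ωB97M-V/def2-TZVP, a shift of -4.6 kcal/mol. Over 317 counted steps of this class, the shift has its median at -5.2 kcal/mol; -6.4 kcal/mol to -4.2 kcal/mol holds eight of ten; among those counted, this step lies inside that span. On a further step of the class, take 5.2 kcal/mol off the value at B3LYP-D3(BJ)/def2-SVP, and the result estimates its reaction energy at ωB97M-V/def2-TZVP, allowing 1.2 kcal/mol, that span's farthest reach from its median; such a margin covers the move from one level to the other and says nothing of the error left at the second. On this step: -23.3 kcal/mol less 5.2 kcal/mol gives -28.5 kcal/mol, where ωB97M-V/def2-TZVP gives -27.9 kcal/mol, a gap of 0.6 kcal/mol, inside the margin.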